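Frontier orbitals first, for this pair: `C[CH:1]=[N+:5]=[N-:2].CC[C:7](C)=[S:8]>>CC[C@@:7]1(C)[N:2]=[N:5][C@H:1](C)[S:8]1`. Partner A is `C[CH:1]=[N+:5]=[N-:2]`, which bears C1, N2 and N5, and partner B is `CC[C:7](C)=[S:8]`, which bears C7 and S8. Partner A brings the HOMO of partner A at -5.7 eV at B3LYP-D3(BJ)/def2-SVP and the LUMO of partner A at -1.2 eV at B3LYP-D3(BJ)/def2-SVP. Partner B brings the HOMO of partner B at -5.8 eV at B3LYP-D3(BJ)/def2-SVP and the LUMO of partner B at -1.8 eV at B3LYP-D3(BJ)/def2-SVP. Which pairing of filled and empty orbital sits closer? The gap from the HOMO of partner B to the LUMO of partner A at B3LYP-D3(BJ)/def2-SVP, 4.6 eV, is larger than the gap from the HOMO of partner A to the LUMO of partner B at B3LYP-D3(BJ)/def2-SVP, 3.9 eV.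

As drawn, from left to right, this step is a 1,3-dipolar cycloaddition of a diazo compound to a thiocarbonyl group.

Now the drawing. Two bonds have to form, C1-S8 and N2-C7, and the product is a ring of five atoms: C1, N5, N2, C7 and S8. C1-N5 drops to a single bond, and S8-C7 drops to a single bond too. C1 carries a methyl group and one hydrogen, and C7 carries a methyl group and an ethyl group. In the ring, S8 bridges C1 and C7, while N2 and N5 stay joined to each other.

Note to self on terms: bond orders are Wiberg bond orders in the IAO basis and charges are IAO charges, at B3LYP-D3(BJ)/def2-SVP. Questions to work through: does one new bond get going ahead of the other, or do both move as a pair? How far along the path does the saddle point lie? Does charge pass between the partners on the way, and in which direction?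

The saddle point has 2.52 Å for C1-S8 and 2.25 Å for N2-C7 at the transition state. For comparison, the closed ring has C1-S8 measuring 1.84 Å at the product end of the path and N2-C7 measuring 1.48 Å. On the pairing question, the bond order of C1-S8 at the transition state, 0.29, and that of N2-C7, 0.29, are about the same, and along the path C1-S8 and N2-C7 change together. The calculation puts the pair at a synchronicity of 0.99 at the transition state. Among the bonds already in place, the saddle point has C1-N5 with a bond order of 1.35 at the transition state, S8-C7 with a bond order of 1.54 and N5-N2 with a bond order of 2.25.

And the position on the path? The two forming bonds have made 29% of their change in bond order on average, and the transition state is early. Charge next: partner A has given up 0.17 e of charge at the transition state, and partner B has taken up 0.17 e of charge at the transition state.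

How high is the climb to this point, and where does the step end? For the energies, barriers are counted from the complex of the two partners; unless something else is named they are given in electronic energy with zero-point energy, in the gas phase, at ωB97M-V/def2-TZVP//B3LYP-D3(BJ)/def2-SVP. The climb comes out as a barrier in electronic energy with zero-point energy above the complex of the two partners at ωB97M-V/def2-TZVP//B3LYP-D3(BJ)/def2-SVP in the gas phase that comes to 8.3 kcal/mol. The step closes with a reaction energy in electronic energy with zero-point energy between the minima at the two ends of the path at ωB97M-V/def2-TZVP//B3LYP-D3(BJ)/def2-SVP in the gas phase that comes to -30.8 kcal/mol.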